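The ring of `C[N:5]1[C:6](=O)N[N:9](C)[CH:3]1O` is five-membered. C3 is a ring carbon that carries a hydroxyl group and one hydrogen, and it is bonded to two ring nitrogens, N5 and N9. Each of these two nitrogens bears a methyl group. N5 is also bonded to the carbonyl carbon C6, whose other ring neighbour is a nitrogen with one hydrogen, and that nitrogen in turn is bonded to N9. The whole change is `C[N:5]1[C:6](=O)N[N:9](C)[CH:3]1O>>C/[N:5]=[CH:3]\O.C[N:9]1N[C:6]1=O`.

The products show what has to happen. In `C/[N:5]=[CH:3]\O` the atoms C3 and N5 stay joined, and C3-N5 rises to a double bond, with the hydroxyl group still on C3 and the methyl group still on N5. In `C[N:9]1N[C:6]1=O` the atoms N9, C6 and the nitrogen between them make up a three-membered ring that keeps the carbonyl oxygen on C6. To get there, N5-C6 breaks and C3-N9 breaks, while N9-C6 forms as a new bond across the old ring. One molecule thus gives two. At the saddle point the reacting atoms form a ring of four atoms: C3, N5, C6 and N9.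

The saddle point and the minima on both sides of it were optimised at B3LYP-D3(BJ)/def2-SVP; each of the other levels is a single-point energy on those geometries. How high is the barrier for a step that opens two ring bonds and closes a three-membered ring? What does each of the other levels give for the same saddle point? And what is the share of the dispersion term? For the energies the convention is this: barriers are counted from the minimum at the reactant end of the path; unless something else is named they are given in electronic energy, in the gas phase, at B3LYP-D3(BJ)/def2-SVP.

The optimisation level yields an 81.7 kcal/mol barrier in electronic energy above the minimum at the reactant end of the path at B3LYP-D3(BJ)/def2-SVP in the gas phase. With the dispersion term left out, the step has an 81.0 kcal/mol barrier in electronic energy above the minimum at the reactant end of the path at B3LYP/def2-SVP//B3LYP-D3(BJ)/def2-SVP in the gas phase. The next single point gives an 83.8 kcal/mol barrier in electronic energy above the minimum at the reactant end of the path at M06-2X/def2-TZVP//B3LYP-D3(BJ)/def2-SVP in the gas phase. The last of the four levels gives an 83.8 kcal/mol barrier in electronic energy above the minimum at the reactant end of the path at ωB97M-V/def2-TZVP//B3LYP-D3(BJ)/def2-SVP in the gas phase.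

The reaction energies are taken in the same order. Between reactant and product pair, the optimisation level has a 50.2 kcal/mol reaction energy in electronic energy between the minima at the two ends of the path at B3LYP-D3(BJ)/def2-SVP in the gas phase. Then comes a 47.2 kcal/mol reaction energy in electronic energy between the minima at the two ends of the path at B3LYP/def2-SVP//B3LYP-D3(BJ)/def2-SVP in the gas phase. The third level gives a 49.5 kcal/mol reaction energy in electronic energy between the minima at the two ends of the path at M06-2X/def2-TZVP//B3LYP-D3(BJ)/def2-SVP in the gas phase, and the fourth a 49.8 kcal/mol reaction energy in electronic energy between the minima at the two ends of the path at ωB97M-V/def2-TZVP//B3LYP-D3(BJ)/def2-SVP in the gas phase.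

There remain the shifts against the level of the geometry. As for the dispersion term, at B3LYP-D3(BJ)/def2-SVP, in electronic energy, the D3(BJ) dispersion term moves the barrier, counted from the minimum at the reactant end of the path, by 0.6 kcal/mol, which counts as about the same. For the third level, set against B3LYP-D3(BJ)/def2-SVP, M06-2X/def2-TZVP//B3LYP-D3(BJ)/def2-SVP raises the barrier, counted from the minimum at the reactant end of the path, by 2.1 kcal/mol, both in electronic energy in the gas phase. For the fourth level, set against B3LYP-D3(BJ)/def2-SVP, ωB97M-V/def2-TZVP//B3LYP-D3(BJ)/def2-SVP raises the barrier, counted from the minimum at the reactant end of the path, by 2.1 kcal/mol, both in electronic energy in the gas phase.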